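Which bonds change in `O=C(C(F)(F)F)[C:6]#[N+:7][S-:4].c1csc([CH:3]=[O:1])c1>>O=C(C(F)(F)F)[C:6]1=[N:7][S:4][O:1][C@H:3]1c1cccs1`, and how high is the barrier of this step? C6 carries a trifluoroacetyl group, a carbonyl group joined to a trifluoromethyl group. C6 is triply bonded to N7, which bears a formal positive charge, and N7 is singly bonded to S4, the end atom of the chain, which bears a formal negative charge. In the second molecule, C3 is an aldehyde carbon: it bears one hydrogen, is doubly bonded to O1 and sits on a thiophene ring, at the ring carbon next to the ring sulfur.

The step drawn here, read from left to right, is a 1,3-dipolar cycloaddition of a nitrile sulfide to a carbonyl group. This way round is one of two ways in which these two partners could add; calculation alone does not settle which way such partners take in an experiment.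

Two bonds form: C6-C3 joins the carbon end of the chain to the aldehyde carbon, and S4-O1 joins the sulfur end to the aldehyde oxygen. The triple bond C6-N7 becomes a double bond, and C3-O1 drops to a single bond. The product holds a new five-membered ring made up of two carbons, one nitrogen, one sulfur and one oxygen. The formal charges on N7 and S4 are gone, and S4 now bears N7 and O1. C6 bears the trifluoroacetyl group beside its double bond to N7. C3 now bears hydrogen, the thiophene ring, O1 and C6, and it is a stereocentre, drawn in one configuration.

Gas phase, electronic energies, barriers from the separated molecules; the geometries come from B3LYP-D3(BJ)/def2-SVP. At B3LYP-D3(BJ)/def2-SVP this step's barrier is 10.8 kcal/mol, at B3LYP-D3(BJ)/def2-TZVP 13.5 kcal/mol: a move by +2.7 kcal/mol. The median move among 52 steps of its class computed alike is +3.3 kcal/mol; eight of ten moves range from +2.4 kcal/mol to +4.2 kcal/mol: this step lies inside that span. Take what B3LYP-D3(BJ)/def2-SVP gives for the barrier of a next step computed alike, add the class's median, and the result estimates the B3LYP-D3(BJ)/def2-TZVP barrier within an allowance of 0.9 kcal/mol: in eight of ten cases or more a counted step stayed within the allowance. With no median added, this step's two barriers, 10.8 kcal/mol and 13.5 kcal/mol, are 2.7 kcal/mol apart; adding the median gives 14.1 kcal/mol and leaves 0.6 kcal/mol: within the allowance. None of the 52 steps counted is this step.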